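`C[Si](C)(C)O[C:4]1=[CH:8][C@@H:5](C)[S:6](=O)(=O)[CH2:3]1`

What does changing the group on C4 do to the way this ring gives up sulfur dioxide?

Let's begin with the drawing, which shows the trimethylsiloxy member: `C[Si](C)(C)O[C:4]1=[CH:8][C@@H:5](C)[S:6](=O)(=O)[CH2:3]1>>C[Si](C)(C)O[C:4](/[CH:8]=[CH:5]/C)=[CH2:3].O=[S:6]=O`. The ring has five atoms: S6, C3, C4, C8 and C5. S6 also carries its two oxygens outside the ring. C5 bears a methyl group and C3 is a methylene carbon, and each of them is bonded to S6. Both C5-S6 and C3-S6 break. C8-C4 drops to a single bond, while C4-C3 and C5-C8 each rise to a double bond.

Now the change. In the trimethylsiloxy member, C4 carries an oxygen with its silyl group. In the acetoxymethyl member, `CC(=O)OC[C:4]1=[CH:8][C@H:5](C)[S:6](=O)(=O)[CH2:3]1`, C4 carries a methylene carbon with its ester oxygen. C4 stands on neither breaking bond. It is directly bonded to C3, an end of one breaking bond, and two bonds away from C5, an end of the other.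

That leaves two open questions. What happens to the barrier, and which breaking bond differs between the members?

For the energies, the setting, unless another is named: electronic energy, ωB97M-V/def2-TZVP//B3LYP-D3(BJ)/def2-SVP, the gas phase, with a barrier measured from the reactant at its lowest located minimum. The change shows up in the barrier: from the trimethylsiloxy member to the acetoxymethyl member the barrier in electronic energy above the reactant at its lowest located minimum at ωB97M-V/def2-TZVP//B3LYP-D3(BJ)/def2-SVP in the gas phase goes up by 1.3 kcal/mol, from 29.4 kcal/mol to 30.7 kcal/mol. A second pair of barriers stands beside these: the barrier in electronic energy above the reactant at its lowest located minimum at B3LYP-D3(BJ)/def2-SVP in the gas phase for the trimethylsiloxy member, 15.1 kcal/mol, is lower than that for the acetoxymethyl member, 16.2 kcal/mol.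

Now to the transition states, and for these, the bond orders are of Wiberg's kind, in the IAO basis, at B3LYP-D3(BJ)/def2-SVP. C3 stands next to the changed group. The bond to ask about is therefore C3-S6. How long is it in each member? In the calculation, C3-S6 at the transition state of the trimethylsiloxy member, 2.05 Å, is shorter than that bond at the transition state of the acetoxymethyl member, 2.22 Å. And how far has it come? Turning to bond order, the share of its change in bond order that C3-S6 has made at the transition state of the acetoxymethyl member, 47%, is larger than that at the transition state of the trimethylsiloxy member, 34%.

What about C5-S6, on the carbon bearing the methyl group? Here the two members are about the same in the C5-S6 distance and the share of its change in bond order that C5-S6 has made, all at the transition state. Within each member, the optimised structures give this: C3-S6 at the transition state of the trimethylsiloxy member, 2.05 Å, is shorter than C5-S6, 2.43 Å, and C5-S6 at the transition state of the acetoxymethyl member, 2.40 Å, is longer than C3-S6, 2.22 Å. Which bond has come further in the trimethylsiloxy member? At the transition state of the trimethylsiloxy member, C3-S6 is less advanced than C5-S6. Along the path as a whole, the transition state is central in both members.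

Where does the step end? The reaction energy in electronic energy between the separate, relaxed molecules of the two sides at ωB97M-V/def2-TZVP//B3LYP-D3(BJ)/def2-SVP in the gas phase for the acetoxymethyl member, 17.7 kcal/mol, is higher than that for the trimethylsiloxy member, 16.6 kcal/mol.

And the C3-S6 distance at the transition state, how does it go with the barrier in this pair?

In this pair the lower barrier in electronic energy above the reactant at its lowest located minimum at ωB97M-V/def2-TZVP//B3LYP-D3(BJ)/def2-SVP in the gas phase goes with the shorter C3-S6 distance at the transition state.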